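`c1(ncnc2c1ncn2Cc1c(nc2c(cccc2C)c1)N(C)C[C@H]1[N:6](C)CCC1)N.[CH3:1][Br:9]`

Two bonds go on the board, N6-C1 and C1-Br9, in the reaction as drawn: `c1(ncnc2c1ncn2Cc1c(nc2c(cccc2C)c1)N(C)C[C@H]1[N:6](C)CCC1)N.[CH3:1][Br:9]>>c12c(ncnc2N)n(Cc2c(nc3c(cccc3C)c2)N(C[C@H]2[N+:6]([CH3:1])(CCC2)C)C)cn1.[Br-:9]`. N6-C1 forms and C1-Br9 breaks. The drawing shows a substitution of halide by a tertiary amine.

Let us read the structures slowly. The substrate carries a saturated five-membered ring. N6 sits in that ring with one methyl group on it, and C1 is the carbon of the bromomethane. In the product N6 bears a formal positive charge and two methyl groups, and Br9 stands alone as bromide.

We have one saddle point here, and several correct numbers can be quoted for it. How large is the barrier, in which kind of energy, and counted from where?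

We need our terms fixed: counting starts at the separated molecules, with gas-phase electronic energy, unless noted. Behind structures and energies stands a neural network potential, OrbMol v2. For this step the calculation gives a 19.0 kcal/mol barrier above the separate molecules, in electronic energy. The path started from a single starting conformer.

That is the bare electronic energy. What becomes of the number in free energy? Our free energy treats the low modes after Grimme: each vibration's entropy lies between that of a harmonic oscillator and that of a free rotor, and the softer the vibration, the closer to the rotor, while zero-point energy and enthalpy stay harmonic. Free energy (1 atm, 298 K, low modes treated after Grimme) instead of electronic energy lifts the barrier from the separate molecules by 13.1 kcal/mol. The saddle point then stands at a 32.1 kcal/mol barrier above the separate molecules, in free energy.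

Now we ask the other question on the board: from where is the barrier counted? From the complex of both partners the electronic barrier is 3.5 kcal/mol higher than from the separate molecules. The same saddle point carries a 22.5 kcal/mol barrier above the partners' complex, in electronic energy. Beside it stands a 25.6 kcal/mol barrier above the two partners' complex, in free energy. The potential was fitted to ωB97M-V with def2-TZVPD.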